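`C/[C:9](C(=O)C(F)(F)F)=[S+:7]\[O-:3].CS[CH:8]=[CH2:6]`

Question: trace the step drawn below along its path, from the structures to its energy.

The ring in which the bonds change holds five atoms: C9, S7 and O3 of the sulfine, and C8 and C6 of the alkene. The reaction as drawn is `C/[C:9](C(=O)C(F)(F)F)=[S+:7]\[O-:3].CS[CH:8]=[CH2:6]>>CS[C@H:8]1[C@@:9](C)(C(=O)C(F)(F)F)[S:7][O:3][CH2:6]1`. The step drawn here, read from left to right, is a 1,3-dipolar cycloaddition of a sulfine (a thiocarbonyl oxide) to an alkene. This sulfine has two forms, and this step starts from the one with the larger group on carbon across from the oxygen; its barrier and reaction energy count from that form alone.

In the sulfine, C9 carries a methyl group and a carbonyl group that bears the trifluoromethyl group. C9 is doubly bonded to S7, which carries the formal positive charge, and O3, bonded to S7, carries the formal negative charge. In the alkene, C8 carries the methylthio group and C6 is the methylene end. Two bonds form: C9-C8 joins the carbon of the sulfine to the alkene carbon with the methylthio group, and O3-C6 joins the oxygen to the methylene end. C9-S7 drops to a single bond, and C8-C6 drops to a single bond. The drawn product is a five-membered ring that runs C9, S7, O3, C6, C8 and back to C9, with the methylthio group on C8 and with the methyl and carbonyl groups on C9. In the calculation, the transition state of this step is endo, with the methylthio group as the reference group, and s-cis with respect to the carbonyl group on C9.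

Unless something else is named, barriers are counted from the complex of the two partners and given in electronic energy, in the gas phase, at B3LYP-D3(BJ)/def2-SVP. The bond orders are of Wiberg's kind, in the IAO basis.

Two pairs of atoms carry the new bonds: C9 with C8, and O3 with C6. 1% of the way along the stretch of the path in which the bonds change, the electronic energy at B3LYP-D3(BJ)/def2-SVP in the gas phase lies 6.8 kcal/mol above the complex of the two partners; C9-C8 measures 2.97 Å (bond order 0.03), O3-C6 measures 2.47 Å (0.09).

Where does the transition state lie? The transition state is reached at 36% of the stretch of the path in which the bonds change. The climb to this point is a barrier that comes to 17.6 kcal/mol in electronic energy above the complex of the two partners at B3LYP-D3(BJ)/def2-SVP in the gas phase. Beside it stands a barrier that comes to 27.4 kcal/mol in electronic energy above the complex of the two partners at ωB97M-V/def2-TZVP//B3LYP-D3(BJ)/def2-SVP in the gas phase.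

How far have C9-C8 and O3-C6 come at the transition state? The two forming bonds have made 36% of their change in bond order at the transition state, on average: by that measure (under 40% early, over 60% late) it is early; where it lies on the way, in per cent of the stretch, is another measure.

Which of C9-C8 and O3-C6 has come further there? At the transition state, C9-C8 is less advanced than O3-C6.

Do C9-C8 and O3-C6 change together or one after the other? Along the path C9-C8 lags behind O3-C6. In the calculation, O3-C6 has made half of its change by 34% of the stretch of the path in which the bonds change, and C9-C8 has made half of its change by 70% of that stretch. The path has a single stage.

The pairs to look at stay C9 with C8, and O3 with C6. 98% of the way along the stretch of the path in which the bonds change, the electronic energy at B3LYP-D3(BJ)/def2-SVP in the gas phase lies 12.9 kcal/mol below the complex of the two partners; C9-C8 measures 1.69 Å (bond order 0.87), O3-C6 measures 1.43 Å (0.96). The point at 98% of that stretch is not the path's end: its energy stands 10.6 kcal/mol above the minimum at the product end of the path. The calculation gives a -23.5 kcal/mol reaction energy in electronic energy between the minima at the two ends of the path at B3LYP-D3(BJ)/def2-SVP in the gas phase.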